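`CC(C)(C)O[C:9]1=[CH:6][CH:1]=[CH:5][CH2:2][S:8]1`

A tert-butoxy group sits on C9, next to S8, and C2, on the other side of S8, is a methylene carbon, in the reaction `CC(C)(C)O[C:9]1=[CH:6][CH:1]=[CH:5][CH2:2][S:8]1>>CC(C)(C)O[C:9](/[CH:6]=[CH:1]\[CH:5]=[CH2:2])=[S:8]`. As drawn, from left to right, this step is a six-electron ring opening of a 2H-thiopyran, in which the bond from sulfur to the saturated ring carbon breaks, to an open-chain thiocarbonyl compound with a cis middle double bond. The molecule on the left is a six-membered ring of one sulfur and five carbons, with its atoms in the order S8, C9, C6, C1, C5, C2. It holds two carbon-carbon double bonds, C6-C9 and C5-C1, joined through the single bond C1-C6, and C2 is the one ring carbon outside them. C9 is the one ring carbon bearing oxygen; C2 bears two hydrogens, while C5, C1 and C6 bear one each. The molecule on the right has no ring. It is a chain of five carbons, C9, C6, C1, C5, C2, with S8 as a terminal atom on C9 and a methylene end at C2. One bond is gone: S8-C2 breaks. No new bond joins atoms that were apart on the left. The remaining changes are changes of bond order along the same atoms. S8-C9 rises to a double bond, and C2-C5 rises to a double bond. C1-C6 rises to a double bond, the cis one in the middle of the chain. C6-C9 drops to a single bond, and C5-C1 drops to a single bond. On the right, the thiocarbonyl carbon C9 bears the tert-butoxy group, and the other chain end, C2, bears its two hydrogens. Both reaction energies are differences between the reactant and the product, each at its lowest located minimum, product side less reactant side; everything here is at B3LYP-D3(BJ)/def2-SVP in the gas phase, the geometries and harmonic frequencies too; in this class one molecule becomes another. A correction of -0.5 kcal/mol leads from this step's reaction energy of 2.1 kcal/mol in electronic energy to 1.6 kcal/mol with zero-point energy. The correction is a change in zero-point energy, the energy that every vibration keeps even at absolute zero: as many molecules leave as entered, and what changes is how stiff the vibrations are. For the 14,077 computed steps of whatever class in which one molecule becomes another, the largest with 26 non-hydrogen atoms, the corrections have their median at 0.0 kcal/mol; -0.9 kcal/mol to +1.8 kcal/mol holds four in five; so a step of no known class is estimated by its electronic reaction energy unchanged, with 1.8 kcal/mol as the margin. For the 290 steps counted in this class alone the correction has a median of -1.0 kcal/mol and spans -1.2 kcal/mol to -0.8 kcal/mol in four cases of five; this step's own correction lies over that range. To estimate the reaction energy with zero-point energy of a further step of this class, take 1.0 kcal/mol off its electronic reaction energy and allow 0.2 kcal/mol, that range's farthest reach from its median; the two margins come from how far the corrections scatter; the error of the level itself is in neither. On this step the coarser rule adds nothing: 2.1 kcal/mol against 1.6 kcal/mol computed, 0.5 kcal/mol apart, inside the coarser rule's margin of 1.8 kcal/mol. With the class known, 2.1 kcal/mol less 1.0 kcal/mol comes to 1.1 kcal/mol, which leaves 0.5 kcal/mol to the computed 1.6 kcal/mol, outside the class's margin of 0.2 kcal/mol; here the two rules come equally near.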